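Student: How high is the barrier for `CC(C)(C)[C@@H:3]1[O:1][C:4](=O)[C:7]1(C)C>>CC(C)(C)[CH:3]=[C:7](C)C.O=[C:4]=[O:1]`, and what does its transition state look like?

Tutor: On first sight of these structures, the forecaster pictured one concerted event in which the ring would come apart and C4 would straighten toward linear carbon dioxide. Let us read the drawing slowly. The four-membered ring holds O1, C4, C7 and C3. C3 carries a tert-butyl group and a hydrogen, C7 carries two methyl groups, and C4 carries the carbonyl oxygen. Two bonds break, C3-O1 and C7-C4, while C7-C3 rises to a double bond and O1-C4 gains double-bond character. The step drawn here, read from left to right, is a loss of carbon dioxide from a beta-lactone ([2+2] cycloreversion to an alkene).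

The forecaster reasoned that C3-O1 would go ahead of C7-C4. It argued that positive charge building on C3 would be stabilised by the tert-butyl group as O1 departed. The leaving oxygen should keep its electrons. C7 should then give up its bond to C4 and push electrons into the new double bond. The forecaster concluded that C3-O1 would be stretched well past bonding distance at the saddle point, while C7-C4 would be only moderately elongated. For the energy, it expected the cost of breaking two sigma bonds to dominate, and it thought the alkyl groups on both ring carbons would lower that cost against the parent ring. The forecaster judged that the saddle point would lie roughly midway between reactant and products.

Now let us take the energy of the step, then the two breaking bonds, then how far each has come. Energies are given in electronic energy at ωB97M-V/def2-TZVP//B3LYP-D3(BJ)/def2-SVP in the gas phase, unless something else is named, and a barrier is counted from the reactant at its lowest located minimum. Between the two sides of the drawing, the calculation gives a reaction energy in electronic energy between the separate, relaxed molecules of the two sides at ωB97M-V/def2-TZVP//B3LYP-D3(BJ)/def2-SVP in the gas phase that comes to -6.1 kcal/mol. For the saddle point itself, the computed path has a barrier in electronic energy above the reactant at its lowest located minimum at ωB97M-V/def2-TZVP//B3LYP-D3(BJ)/def2-SVP in the gas phase that comes to 40.8 kcal/mol. The blind forecast of 38.0 kcal/mol for the barrier in electronic energy above the reactant at its lowest located minimum at ωB97M-V/def2-TZVP//B3LYP-D3(BJ)/def2-SVP in the gas phase came out 2.8 kcal/mol too low.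

Turn now to the geometry. In the optimised structures, the carbon-oxygen bond starts from a C3-O1 distance of 1.47 Å at the reactant end of the path and stands at a C3-O1 distance of 2.18 Å at the transition state. The forecast of 2.05 Å for C3-O1 came out 0.13 Å too short, which counts as a hit. The carbon-carbon bond of the ring starts from a C7-C4 distance of 1.53 Å at the reactant end of the path and stands at a C7-C4 distance of 1.78 Å at the transition state. The forecast of 1.85 Å for C7-C4 came out 0.07 Å too long, which counts as a hit.

Distances are one view of the bonds, and bond orders are another, so we need one more convention. By bond order is meant the Wiberg bond order in the IAO basis, by charge the IAO charge, at B3LYP-D3(BJ)/def2-SVP. The bond order of C7-C4 at the transition state, 0.55, is larger than that of C3-O1, 0.18. The remaining ring bonds carry a C7-C3 bond order of 1.23 at the transition state and an O1-C4 bond order of 1.48.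

Now we can ask how far each breaking bond has come. C3-O1 has covered 79% of the way to its product bond order, and C7-C4 has covered 39% of the way to its product bond order. The two breaking bonds have made 59% of their change in bond order on average, and the saddle point has a synchronicity of 0.66 at the transition state. On the place of the saddle point along the path, the blind forecast that the transition state would be central holds: the saddle point is central.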